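In `C[N:3]([Cl:4])[B-:5]1([c:8]2ccccc2)OCCO1` the nitrogen N3 carries a methyl group and the chlorine Cl4, and it is bonded to the anionic boron B5. That boron also holds a phenyl ring through C8 and belongs to a five-membered ring with two oxygens and two carbons. The step as drawn is `C[N:3]([Cl:4])[B-:5]1([c:8]2ccccc2)OCCO1>>C[N:3]([B:5]1OCCO1)[c:8]1ccccc1.[Cl-:4]`. C8-N3 forms, C8-B5 breaks and N3-Cl4 breaks, all in the same step, and chloride departs. Boron goes from four bonds to three and gives up its formal negative charge, while nitrogen keeps three bonds and exchanges chlorine for the aryl carbon. The second member is `C[N:3]([Cl:4])[B-:5]1([c:8]2ccccc2Cl)OCCO1`. Its one change is a chlorine on the ring carbon next to C8, an atom that forms one bond and breaks another.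

The forecaster reasoned that C8 would act as the nucleophile of the step, and that the ring would lend electron density to the forming bond. A chlorine beside C8 was thought to pull electron density directly from the migrating carbon. That pull should make C8 a poorer nucleophile toward N3 and should raise the barrier of the 2-chlorophenyl member. The forecaster expected the phenyl member to have the lower barrier, and it guessed a size for the gap as well.

Unless something else is named, barriers are counted from the minimum at the reactant end of the path and given in electronic energy, in a conductor-like polarizable continuum model of tetrahydrofuran, at ωB97M-V/def2-TZVP//B3LYP-D3(BJ)/ma-def2-SVP (with p functions on hydrogen); the geometries were optimised in that medium too. On the order of the two members, the blind forecast that the phenyl member would have the lower barrier holds: the barrier in electronic energy above the minimum at the reactant end of the path at ωB97M-V/def2-TZVP//B3LYP-D3(BJ)/ma-def2-SVP (with p functions on hydrogen) in a conductor-like polarizable continuum model of tetrahydrofuran for the phenyl member, 20.7 kcal/mol, is lower than that for the 2-chlorophenyl member, 22.7 kcal/mol. The blind forecast of 1.5 kcal/mol for the gap by which the phenyl member would lie below the other, both barriers taken in electronic energy above the minimum at the reactant end of the path at ωB97M-V/def2-TZVP//B3LYP-D3(BJ)/ma-def2-SVP (with p functions on hydrogen) in a conductor-like polarizable continuum model of tetrahydrofuran, came out 0.5 kcal/mol too small, which counts as a hit. Set side by side, the barrier in electronic energy above the minimum at the reactant end of the path at ωB97M-V/def2-TZVP//B3LYP-D3(BJ)/ma-def2-SVP (with p functions on hydrogen) in a conductor-like polarizable continuum model of tetrahydrofuran of the 2-chlorophenyl member lies 2.0 kcal/mol above that of the phenyl member.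

The two transition states can now be read bond by bond. By bond order is meant the Wiberg bond order in the IAO basis, by charge the IAO charge, at B3LYP-D3(BJ)/ma-def2-SVP (with p functions on hydrogen). The question opens with C8-N3, the new bond at the carbon next to the added chlorine. N3-Cl4 is further along than C8-N3 at the transition state of the phenyl member, and N3-Cl4 is further along than C8-N3 at the transition state of the 2-chlorophenyl member. Then comes C8-B5, the bond that breaks at that same carbon. N3-Cl4 is further along than C8-B5 at the transition state of the phenyl member, and at the transition state of the 2-chlorophenyl member, C8-B5 is less advanced than N3-Cl4. Placed on the path, the transition state is early in both members. For the remaining measures of the saddle point, the two members are about the same in the mean share of their change in bond order that the three forming and breaking bonds have made, the charge on C8, the charge on B5, the charge on N3, the charge on Cl4 and the synchronicity, all at the transition state.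

The products are `CN(B1OCCO1)c1ccccc1` and `CN(B1OCCO1)c1ccccc1Cl`, each with chloride beside it. At this end of the step, the reaction energy in electronic energy between the minima at the two ends of the path at ωB97M-V/def2-TZVP//B3LYP-D3(BJ)/ma-def2-SVP (with p functions on hydrogen) in a conductor-like polarizable continuum model of tetrahydrofuran for the 2-chlorophenyl member, -63.1 kcal/mol, is higher than that for the phenyl member, -66.0 kcal/mol. A second set of energies comes from the functional that supplied the geometries. There the phenyl member has a barrier for the phenyl member of 10.6 kcal/mol in electronic energy above the minimum at the reactant end of the path at B3LYP-D3(BJ)/ma-def2-SVP (with p functions on hydrogen) in a conductor-like polarizable continuum model of tetrahydrofuran. The 2-chlorophenyl member has a barrier for the 2-chlorophenyl member of 12.8 kcal/mol in electronic energy above the minimum at the reactant end of the path at B3LYP-D3(BJ)/ma-def2-SVP (with p functions on hydrogen) in a conductor-like polarizable continuum model of tetrahydrofuran.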